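Start with the partners as drawn. `O=[C:8]=[CH:1]Br` is a ketene: C8 carries the oxygen and is double-bonded to C1, and C1 carries the bromine and one hydrogen. `[O:9]=[CH:7]c1cccs1` is an aldehyde: C7 carries one hydrogen, is double-bonded to O9 and sits directly on the thienyl ring, at the ring carbon next to sulfur. So C1 and C7 each carry one hydrogen and one other group, bromine on the first and the thienyl group on the second.

The labelled reaction, for later me: `O=[C:8]=[CH:1]Br.c1csc([CH:7]=[O:9])c1>>O=[C:8]1[C@@H:1](Br)[C@@H:7](c2cccs2)[O:9]1`. Two bonds form, C1-C7 and C8-O9. C1-C8 drops to a single bond, and C7-O9 drops to a single bond. The drawn product has a four-membered ring with one oxygen in it, a carbonyl group on the ring, bromine on the carbon next to that carbonyl group, and the thienyl group on the carbon next to the ring oxygen.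

Now the fork. The list of bonds is the same on both paths. They go by name: the cis lactone path ends at `O=[C:8]1[O:9][C@H:7](c2cccs2)[C@@H:1]1Br`, the trans lactone path at `O=[C:8]1[O:9][C@H:7](c2cccs2)[C@H:1]1Br`. Comparing the two drawings, the one difference lies at C1, the carbon with the bromine. In the cis lactone the bromine and the thienyl group stand on the same side of the ring, and in the trans lactone on opposite sides.

What would one expect from the structures alone? The forecaster pictured the two partners meeting crossed, with O9 reaching toward C8 and C7 reaching toward C1. It reasoned that in this approach the bromine would land near the thienyl group and that the two would finish on the same side of the ring. The forecaster argued that the other approach would give up a favourable contact between the bromine and the thienyl ring. It also expected some extra distortion of the aldehyde on that route. The forecaster reasoned that the small bromine would keep the gap between the paths modest. The forecaster expected that the cis lactone path would have the lower barrier, and that the margin would be modest.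

Energies from here on: the level is ωB97M-V/def2-TZVP//B3LYP-D3(BJ)/def2-SVP in the gas phase and the energies are given in electronic energy, unless something else is named; a barrier is counted from the separated molecules. On the ordering of the two paths: the blind forecast that the cis lactone path would have the lower barrier does not hold: the barrier in electronic energy above the separated molecules at ωB97M-V/def2-TZVP//B3LYP-D3(BJ)/def2-SVP in the gas phase on the cis lactone path, 20.6 kcal/mol, is higher than that on the trans lactone path, 17.2 kcal/mol. The blind forecast of 1.5 kcal/mol for the gap by which the cis lactone path would lie below the other, both barriers taken in electronic energy above the separated molecules at ωB97M-V/def2-TZVP//B3LYP-D3(BJ)/def2-SVP in the gas phase, came out 4.9 kcal/mol too large.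

Set side by side in the calculation, the barrier in electronic energy above the separated molecules at ωB97M-V/def2-TZVP//B3LYP-D3(BJ)/def2-SVP in the gas phase of the cis lactone path lies 3.4 kcal/mol above that of the trans lactone path. The trans lactone path is favoured over the cis lactone path, of the paths computed. A second pair of barriers sits beside these: the barrier in electronic energy above the separated molecules at B3LYP-D3(BJ)/def2-SVP in the gas phase on the cis lactone path, 13.0 kcal/mol, is higher than that on the trans lactone path, 10.0 kcal/mol. Now the products: the reaction energy in electronic energy between the separate, relaxed molecules of the two sides at ωB97M-V/def2-TZVP//B3LYP-D3(BJ)/def2-SVP in the gas phase on the trans lactone path, -31.9 kcal/mol, and that on the cis lactone path, -31.0 kcal/mol, are about the same.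

On to the transition states, with a note on conventions: the bond orders are of Wiberg's kind, in the IAO basis and the charges are IAO charges, at B3LYP-D3(BJ)/def2-SVP. The transition state is early in both paths. As for the two new bonds, at the transition state of the trans lactone path, C1-C7 is less advanced than C8-O9, and C8-O9 is further along than C1-C7 at the transition state of the cis lactone path. A check on what the two have in common: the two paths are about the same in the C1-C7 distance, the C8-O9 distance, the charge on C8 and the charge on C7, all at the transition state.

That leaves C1 and O9 to look at. The trans lactone path shows C1 with a charge of -0.40 e at the transition state of the trans lactone path, and the cis lactone path shows C1 with a charge of -0.38 e at the transition state of the cis lactone path. Next the oxygen that ends up in the ring: the charge on O9 at the transition state of the trans lactone path, -0.31 e, is more positive than that at the transition state of the cis lactone path, -0.36 e.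

Does the barrier go along with the charge on O9 in this pair?

In this pair the lower barrier in electronic energy above the separated molecules at ωB97M-V/def2-TZVP//B3LYP-D3(BJ)/def2-SVP in the gas phase goes with the less negative charge on O9 at the transition state.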